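In `[CH2:1]=[S+:7][O-:6].C/[CH:4]=[CH:2]\CO>>C[C@H:4]1[O:6][S:7][CH2:1][C@H:2]1CO`, the alkene carbon C4 carries a methyl group and its neighbour C2 a hydroxymethyl group, while the three-atom partner has an unsubstituted methylene carbon, C1, at one end and O6 at the other, with S7 between them, formally positive beside the formally negative O6. Two bonds must form, C1-C2 and O6-C4. C1-S7 drops to a single bond, and C2-C4 drops to a single bond. The product is a five-membered ring of C1, C2, C4, O6 and S7: the methyl group stays on C4, now bonded to O6, and the hydroxymethyl group stays on C2, now bonded to C1. Both C2 and C4 are drawn as stereocentres in the product. The step drawn here, read from left to right, is a 1,3-dipolar cycloaddition of a sulfine (a thiocarbonyl oxide) to an alkene.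

The saddle point discussed in this case is exo, and its reacting atoms form a ring of five atoms. How high does it stand, and does the answer stay the same when the energies of the same geometries are evaluated at other levels? Throughout, energies are given in electronic energy at ωB97M-V/def2-TZVP//B3LYP-D3(BJ)/def2-SVP in the gas phase and a barrier is counted from the separated molecules, unless something else is named. For this saddle point the calculation arrives at an 18.1 kcal/mol barrier at ωB97M-V/def2-TZVP//B3LYP-D3(BJ)/def2-SVP in the gas phase, in electronic energy, above the separated molecules.

Now the geometries stay fixed and only the level of the energy changes. Side by side, the barrier in electronic energy above the separated molecules in the gas phase, always with the saddle point and the minima on both sides as optimised at B3LYP-D3(BJ)/def2-SVP, comes to 8.5 kcal/mol at B3LYP-D3(BJ)/def2-SVP, 8.5 kcal/mol at B3LYP-D3(BJ)/6-31G(d), 15.1 kcal/mol at B3LYP-D3(BJ)/def2-TZVP, 13.4 kcal/mol at ωB97X-D/def2-SVP and 18.1 kcal/mol at ωB97M-V/def2-TZVP. Taking the comparisons one at a time, in electronic energy in the gas phase, the change from B3LYP-D3(BJ)/def2-SVP to B3LYP-D3(BJ)/6-31G(d)//B3LYP-D3(BJ)/def2-SVP moves the barrier, counted from the separated molecules, by 0.0 kcal/mol: the two values count as about the same. For the second comparison, in electronic energy in the gas phase, the change from B3LYP-D3(BJ)/def2-SVP to B3LYP-D3(BJ)/def2-TZVP//B3LYP-D3(BJ)/def2-SVP raises the barrier, counted from the separated molecules, by 6.6 kcal/mol. For the third, in electronic energy in the gas phase, the change from B3LYP-D3(BJ)/def2-SVP to ωB97X-D/def2-SVP//B3LYP-D3(BJ)/def2-SVP raises the barrier, counted from the separated molecules, by 4.9 kcal/mol.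

Where does the step lead once past the saddle point? The step has a reaction energy of -33.8 kcal/mol at ωB97M-V/def2-TZVP//B3LYP-D3(BJ)/def2-SVP in the gas phase, in electronic energy, between the minima at the two ends of the path. It also shows a reaction energy of -40.0 kcal/mol at B3LYP-D3(BJ)/def2-SVP in the gas phase, in electronic energy, between the minima at the two ends of the path.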